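The forecaster could see the structures on both sides of the arrow, the bonds that change, the level and the medium; it could see no number of the calculation. The reaction as drawn is `Brc1ccc([C@@H:9]([F:3])[CH2:1][SiH3:2])cc1>>[F:3][SiH3:2].Brc1ccc([CH:9]=[CH2:1])cc1`. The step drawn here, read from left to right, is a four-centre beta-elimination of a 2-substituted ethylsilane. In the reactant C9 carries F3 and the para-bromophenyl ring, and its neighbour C1 carries the silyl group through Si2. On the product side F3 sits on Si2 in one molecule, and C9 and C1 form the vinyl group of the other, with C9 still attached to the brominated ring. Si2-F3 forms, while Si2-C1 and C9-F3 break, and C1-C9 rises to a double bond. The ring and its bromine take part in none of the bonds that change. The silyl group keeps its three hydrogens on Si2 in the product.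

The forecaster reasoned that silicon would have to reach across to fluorine, and that this arrangement would cost energy. It pictured a polar transition state, with partial negative charge on fluorine and developing positive charge on C9. It reasoned that the para-bromophenyl ring should stabilise that positive charge and lower the barrier. It also argued that the lack of help from a base or an acid would keep the barrier up, and it judged the barrier from these opposing effects. For C9-F3 the forecaster expected a clear stretch as the benzylic carbon took on cationic character. It thought that silicon would stay partly bound to C1 while it gained fluorine, and it expected Si2-C1 to lengthen less in relative terms. The forecaster concluded that both breaking bonds would be clearly stretched, while the new silicon-fluorine bond would still be long and the carbon-carbon double bond only partly formed. From this it expected a transition state at the centre of the path.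

The first question is how high the step climbs. What follows is electronic energy at ωB97M-V/def2-TZVP on geometries from B3LYP-D3(BJ)/def2-SVP in the gas phase, with each barrier counted from the reactant at its lowest located minimum, wherever nothing else is named. The calculation gives a barrier of 30.4 kcal/mol in electronic energy above the reactant at its lowest located minimum at ωB97M-V/def2-TZVP//B3LYP-D3(BJ)/def2-SVP in the gas phase. The blind forecast of 32.0 kcal/mol for the barrier in electronic energy above the reactant at its lowest located minimum at ωB97M-V/def2-TZVP//B3LYP-D3(BJ)/def2-SVP in the gas phase was 1.6 kcal/mol too high, which counts as a hit. The overall balance of the step is a reaction energy of -14.1 kcal/mol in electronic energy between the separate, relaxed molecules of the two sides at ωB97M-V/def2-TZVP//B3LYP-D3(BJ)/def2-SVP in the gas phase.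

The next question is how far the two breaking bonds have stretched at the saddle point. Take the carbon-fluorine bond. The optimised structures have C9-F3 at 1.39 Å at the reactant end of the path and C9-F3 at 1.94 Å at the transition state. The forecast of 1.88 Å for C9-F3 was 0.06 Å too short, which counts as a hit. Now the silicon-carbon bond. Here the path has Si2-C1 at 1.90 Å at the reactant end of the path and Si2-C1 at 2.06 Å at the transition state. The forecast of 2.18 Å for Si2-C1 was 0.12 Å too long, which counts as a hit. The partner bond on silicon appears in the computed geometry as Si2-F3 at 1.88 Å and Si2-F3 at 1.63 Å at the product end of the path.

The remaining question is how far each bond has come on the way from reactant to product. By bond order is meant the Wiberg bond order in the IAO basis, by charge the IAO charge, at B3LYP-D3(BJ)/def2-SVP. The saddle point carries C9-F3 with a bond order of 0.29 at the transition state, Si2-C1 with a bond order of 0.59 and Si2-F3 with a bond order of 0.34. Between the two carbons stands C1-C9 with a bond order of 1.27. C9-F3 has covered 66% of the way to its product bond order, while Si2-C1 has covered 35% of the way to its product bond order. For the forming bond, Si2-F3 has covered 48% of the way to its product bond order. Along the path Si2-C1 lags behind C9-F3, and the path has a single stage. The three forming and breaking bonds have made 50% of their change in bond order on average at the transition state, and the step shows a synchronicity of 0.84 at the transition state. The place of the saddle point along the path remains. The blind forecast that the transition state would be central holds: the saddle point is central.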